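A: Read the two reactants as drawn, `O=[CH:4][NH:9]O[CH:2]=[O:8]` and `N[C:4](=O)[NH:9]O[CH:2]=[O:8]`. N9 carries the acyl carbon C4 on one side and an oxygen on the other, and that oxygen carries the formyl carbon C2 with its carbonyl oxygen O8.

B: And the products, `O=COC1NO1` and `NC(=O)OC1NO1`?

A: N9-C2 forms and closes a ring of three atoms. C4-O8 forms, N9-C4 breaks. The reacting atoms make a ring of four atoms at the transition state.

B: Where does the one change sit?

A: Directly on C4, an atom that takes on one bond and gives up another. One member has hydrogen there, the other an amino group.

B: What would one say from the structures alone?

A: The forecaster reasoned that an amino group feeds electron density into C4 and makes it a poorer target for attack by O8. It also argued, mistakenly, that the same donation should stiffen the N9-C4 link in the reactant; in fact that donation competes with N9's own and lessens the link's double-bond character. Some relief was expected from the amino group supporting positive character on C4, but the forecaster judged that the electrophilicity of the migrating carbon would count for more. The hydrogen member should then have the easier climb.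

B: Then the energies. Under which convention?

A: Throughout, barriers are counted from the minimum at the reactant end of the path; unless something else is named they are given in electronic energy, in the gas phase, at ωB97M-V/def2-TZVP//B3LYP-D3(BJ)/def2-SVP. On the difference, the barrier in electronic energy above the minimum at the reactant end of the path at ωB97M-V/def2-TZVP//B3LYP-D3(BJ)/def2-SVP in the gas phase of the amino member lies 3.4 kcal/mol above that of the hydrogen member.

B: The verdict on the ordering?

A: On which member it is: the blind forecast that the hydrogen member would have the lower barrier holds: the barrier in electronic energy above the minimum at the reactant end of the path at ωB97M-V/def2-TZVP//B3LYP-D3(BJ)/def2-SVP in the gas phase for the hydrogen member, 62.1 kcal/mol, is lower than that for the amino member, 65.5 kcal/mol. On the size of the gap: the blind forecast of 3.0 kcal/mol for the gap by which the hydrogen member would lie below the other, both barriers taken in electronic energy above the minimum at the reactant end of the path at ωB97M-V/def2-TZVP//B3LYP-D3(BJ)/def2-SVP in the gas phase, came out 0.4 kcal/mol too small, which counts as a hit.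

B: Now the transition states. The group stands on C4. I would ask about N9-C4.

A: A word on terms: by bond order is meant the Wiberg bond order in the IAO basis, by charge the IAO charge, at B3LYP-D3(BJ)/def2-SVP. For that bond, the share of its change in bond order that N9-C4 has made at the transition state of the hydrogen member, 55%, is smaller than that at the transition state of the amino member, 62%.

B: And its place among the other bonds in each member?

A: In one case, N9-C2 is further along than N9-C4 at the transition state of the hydrogen member, and N9-C4 is further along than C4-O8 at the transition state of the hydrogen member. In the other, at the transition state of the amino member, N9-C2 is further along than N9-C4, and N9-C4 is further along than C4-O8 at the transition state of the amino member.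

B: What about the bonds that form, and C2?

A: The calculation finds that the two members are about the same in the share of its change in bond order that N9-C2 has made, the share of its change in bond order that C4-O8 has made and the charge on C2, all at the transition state.

B: Charges on the atoms of the breaking bond?

A: At the carbon, the charge on C4 at the transition state of the amino member, 0.56 e, is more positive than that at the transition state of the hydrogen member, 0.37 e. At the nitrogen, the charge on N9 at the transition state of the hydrogen member, -0.12 e, is more positive than that at the transition state of the amino member, -0.15 e.

B: And O8, the incoming atom?

A: The calculation gives a charge of -0.50 e on O8 at the transition state of the hydrogen member and a charge of -0.52 e on O8 at the transition state of the amino member.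

B: Where does the step end?

A: For the two end points, the reaction energy in electronic energy between the minima at the two ends of the path at ωB97M-V/def2-TZVP//B3LYP-D3(BJ)/def2-SVP in the gas phase for the hydrogen member, 24.1 kcal/mol, is lower than that for the amino member, 25.7 kcal/mol.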